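The bonds to be made and the bonds that change carry their atom labels in the reaction as drawn: `CC[N-:6]/[N+:7](C)=[N:4]/C.CO[C:8]#[CH:3]>>CC[N:6]1[N:7](C)[N:4](C)[CH:3]=[C:8]1OC`. The step drawn here, read from left to right, is a 1,3-dipolar cycloaddition of an azimine to an alkyne.

N4-C3 and N6-C8 are the two new bonds, and each runs from a nitrogen of the azimine to a carbon of the alkyne. Nothing is broken outright in this step. N4-N7 drops to a single bond, and C3-C8 drops from a triple bond to a double bond.

The azimine is an open chain of three nitrogen atoms, with N7 in the middle between N6 and N4. N6 is the end that bears the ethyl group, and it carries the formal negative charge. N7 bears a methyl group and carries the formal positive charge. N4 is the other end of the chain; it bears a methyl group of its own and is joined to N7 by the drawn double bond. The molecule as a whole is neutral.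

The alkyne has two different ends. C8 bears a methoxy group, attached through its oxygen, and C3 bears a hydrogen atom. As drawn, the ethyl-bearing nitrogen pairs with the methoxy-bearing carbon, and the methyl-bearing N4 pairs with the hydrogen-bearing C3.

What is new in the product is a five-membered ring that holds three nitrogen atoms in a row and the two carbons, with the formal charges gone. N6 now bears the ethyl group and C8, N7 a methyl group and no charge, N4 a methyl group and C3.

Electronic energies in the gas phase, barriers from the separated molecules; both levels on geometries from B3LYP-D3(BJ)/def2-SVP. This step's barrier reads 19.7 kcal/mol at M06-2X/def2-TZVP and 19.0 kcal/mol at ωB97M-V/def2-TZVP, a move by -0.7 kcal/mol. Over 255 steps of the class, computed alike, that change has a median of -0.9 kcal/mol; its middle eight tenths run from -1.7 kcal/mol to -0.2 kcal/mol: this step lies inside that span. A next step of this class computed alike: its barrier at M06-2X/def2-TZVP plus the class's median, give or take 0.8 kcal/mol, is what to expect at ωB97M-V/def2-TZVP: it held in eight of ten or more of these steps. On this step itself 19.7 kcal/mol with the median added gives 18.8 kcal/mol, 0.2 kcal/mol from the 19.0 kcal/mol at ωB97M-V/def2-TZVP: within that allowance.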